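Read the two partners as they are drawn. The diene `[CH2:6]=[CH:4]/[CH:5]=[CH:7]/c1cccs1` carries a thiophene ring on C7, one end of its four-carbon chain, while the other end, C6, is a plain methylene with nothing but hydrogens. Between them sit C5 and C4. The second partner, `C[N:3]=[O:2]`, is a nitroso compound: N3 bears a methyl group and is doubly bonded to O2, which bears nothing else.

The product `C[N:3]1[CH2:6][CH:4]=[CH:5][C@H:7](c2cccs2)[O:2]1` tells which end meets which. C6-N3 forms at the unsubstituted terminus and C7-O2 forms at the carbon next to the thiophene, so a ring closes that holds both heteroatoms side by side. Inside the old diene, C6-C4 drops to a single bond and C5-C7 drops to a single bond, while C4-C5 rises to a double bond. N3-O2 drops to a single bond and stays in the new ring. At the saddle point the reacting atoms form a ring of six, and the approach is endo. With labels, the whole step is `c1csc(/[CH:7]=[CH:5]/[CH:4]=[CH2:6])c1.C[N:3]=[O:2]>>C[N:3]1[CH2:6][CH:4]=[CH:5][C@H:7](c2cccs2)[O:2]1`.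

The saddle point and the minima on both sides were optimised at B3LYP-D3(BJ)/def2-SVP in the gas phase; the two further levels are single points on those structures. A chemist who wants to quote a barrier for this cycloaddition has to ask two things. How much does the number depend on the level that is named with it? And how high is it at each of the three?

A word on bookkeeping comes before any energy: what follows is electronic energy at B3LYP-D3(BJ)/def2-SVP in the gas phase wherever nothing else is named, with each barrier counted from the separated molecules.

Take the level that keeps the basis set of the geometry to begin with: set against B3LYP-D3(BJ)/def2-SVP, PBE0-D3(BJ)/def2-SVP//B3LYP-D3(BJ)/def2-SVP moves the barrier, counted from the separated molecules, by 0.3 kcal/mol, which counts as about the same, both in electronic energy in the gas phase. Then the level that changes both parts of its name: set against B3LYP-D3(BJ)/def2-SVP, M06-2X/def2-TZVP//B3LYP-D3(BJ)/def2-SVP raises the barrier, counted from the separated molecules, by 8.5 kcal/mol, both in electronic energy in the gas phase.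

Now the heights themselves. At the geometry's own level the calculation finds a barrier in electronic energy above the separated molecules at B3LYP-D3(BJ)/def2-SVP in the gas phase that comes to 2.6 kcal/mol. The single point next in line yields a barrier in electronic energy above the separated molecules at PBE0-D3(BJ)/def2-SVP//B3LYP-D3(BJ)/def2-SVP in the gas phase that comes to 2.3 kcal/mol. The remaining single point comes out with a barrier in electronic energy above the separated molecules at M06-2X/def2-TZVP//B3LYP-D3(BJ)/def2-SVP in the gas phase that comes to 11.1 kcal/mol.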